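`C[C@H:9](O)[C:3](=O)/[C:7](O)=[CH:6]/O`

Which bonds have to be made and broken among C9, C3, C7 and C6 in `C[C@H:9](O)[C:3](=O)/[C:7](O)=[CH:6]/O>>C[C@H:9](O)[C@@H:6](O)[C:7](O)=[C:3]=O`?

A class here gathers steps in which the same bonds change; in this step a carbon-carbon bond forms, a carbon-carbon bond breaks, a carbon-carbon single bond becomes a double bond and a carbon-carbon double bond becomes a single bond; its fellow members are steps that start from one molecule, from two public data sets, recomputed here. Membership goes by the changing bonds and by which of them share an atom, not by what else the molecule bears; the largest member has 10 non-hydrogen atoms.

What is the reactant? It is an open chain of five carbons, with no ring as drawn. C9 bears a methyl group, a hydroxyl group and one hydrogen, and it is bonded to C3. C3 is a ketone carbon, with its oxygen doubly bonded, and its other neighbour is C7. C7 bears a hydroxyl group and is doubly bonded to C6. C6, at the end of the chain, bears a hydroxyl group and one hydrogen. The two hydroxyl groups on that carbon-carbon double bond make this part of the molecule an enediol.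

Which bonds change? C9-C3 breaks and C9-C6 forms, giving C9 a new carbon neighbour. C3-C7 rises to a double bond, and C7-C6 drops to a single bond. At the saddle point the reacting atoms C9, C3, C7 and C6 form a ring of four atoms.

What is new in the product? It is a ketene: C3 now has two double bonds, one to its oxygen and one to C7. C6 now bears C9, C7, a hydroxyl group and one hydrogen, and it is drawn as a new stereocentre.

One level throughout, B3LYP-D3(BJ)/def2-SVP, gas phase, geometries and harmonic frequencies included; in this class one molecule passes through the saddle point; each barrier is taken from the minimum at the reactant end of the path. Vibrations keep half a quantum each even at absolute zero: the zero-point energy; its change on the way to the saddle point goes into the barrier. With zero-point energy the barrier of this step reads 75.3 kcal/mol, in electronic energy 77.9 kcal/mol: they differ by the correction, -2.6 kcal/mol. -2.6 kcal/mol is the median correction over 812 of the class's steps, and -3.5 kcal/mol to -1.4 kcal/mol holds four in five of them; the step told here lies inside that range. The rule to carry over: electronic barrier less 2.6 kcal/mol gives the barrier with zero-point energy, within 1.2 kcal/mol for at least four in five counted steps. On this step the rule predicts 75.3 kcal/mol, the calculation finds 75.3 kcal/mol, 0.0 kcal/mol away, inside the margin.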